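In `C[C:6]#[N+:7][CH2-:5].C/[CH:4]=[CH:3]\[N+](=O)[O-]>>C[C:6]1=[N:7][CH2:5][C@H:3]([N+](=O)[O-])[C@@H:4]1C`, the groups on the reacting atoms can be read off directly: a methyl group on C6, a methyl group on C4, a nitro group on C3 and two hydrogens on C5.

The step drawn here, read from left to right, is a 1,3-dipolar cycloaddition of a nitrile ylide to an alkene.

The left side holds two molecules. One is the nitrile ylide, a chain of C6, N7 and C5 in which C6 is triply bonded to N7, N7 carries a formal positive charge, and C5, a methylene end, carries a formal negative charge. The other is an alkene in which C4 and C3 share the double bond, each with one hydrogen, and the methyl group and the nitro group are drawn on the same side of that bond. The right side holds one molecule, a five-membered ring of C6, N7, C5, C3 and C4. C6-C4 forms and C5-C3 forms. C4-C3 drops to a single bond. The carbon-nitrogen triple bond of the ylide is gone, and a carbon-nitrogen double bond stands in the ring in its place. The formal charges of C5 and N7 are absent from the product. C3 and C4 are drawn as stereocentres, each with a defined configuration.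

A reaction energy is the difference between the separate, relaxed molecules of the two sides; one set of geometries, optimised at B3LYP-D3(BJ)/def2-SVP, serves both levels; all energies are electronic energies in the gas phase. This step's reaction energy is -65.4 kcal/mol at B3LYP/def2-SVP and -73.3 kcal/mol at B3LYP-D3(BJ)/def2-SVP: a shift of -7.9 kcal/mol. In this class, with 262 steps counted, the shift has a median of -7.4 kcal/mol, eight of ten from -9.0 kcal/mol to -6.1 kcal/mol; this step is among those counted and lies inside that span. With a further step of this class in hand, its reaction energy at B3LYP/def2-SVP less 7.4 kcal/mol stands for the one at B3LYP-D3(BJ)/def2-SVP; 1.6 kcal/mol is the margin (how far that span reaches from its median); that margin is on the change of level alone. Applied to this step, the rule turns -65.4 kcal/mol into -72.8 kcal/mol (less 7.4 kcal/mol), where B3LYP-D3(BJ)/def2-SVP gives -73.3 kcal/mol; the difference, 0.5 kcal/mol, is inside the margin. B3LYP-D3(BJ)/def2-SVP puts this step's reaction energy too high: on the same geometries ωB97M-V/def2-TZVP gives -80.7 kcal/mol.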